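`C[Si](C)(C)[N:3]=[N+:8]=[N-:4].COC[CH:6]=[CH2:5]`

Both reactions join trimethylsilyl azide, `C[Si](C)(C)[N:3]=[N+:8]=[N-:4]`, to a monosubstituted terminal alkene. The silyl group sits on N3, which bonds to the methylene end C5, while the terminal nitrogen N4 bonds to C6. The two new bonds are N3-C5 and N4-C6, and the reacting atoms form a ring of five atoms. The alkene alone is changed, and the change lies in the group on C6. In the methoxymethyl member, `COC[CH:6]=[CH2:5]`, C6 carries a methylene group that bears the methoxy group. In the acetamido member, `CC(=O)N[CH:6]=[CH2:5]`, the amide nitrogen is bonded directly to C6. C6 gains a bond in the reaction, so the varied group sits on a reacting atom.

The forecaster reasoned that the methoxymethyl alkene would behave like a plain terminal alkene. It expected the nitrogen lone pair of the acetamido group to push electron density into the double bond and strengthen the interaction with the azide. It reasoned that placing N4 on the carbon with the donor would forfeit part of this benefit. It thought that some conjugation would be lost on the way to the transition state. It judged that the donor effect and a weak contact from the amide hydrogen to the azide would outweigh these losses. The forecaster concluded that the acetamido member would have the lower barrier, and it guessed a size for the gap.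

Barriers are counted from the separated molecules; unless something else is named they are given in electronic energy, in the gas phase, at ωB97M-V/def2-TZVP//B3LYP-D3(BJ)/def2-SVP. The blind forecast that the acetamido member would have the lower barrier does not hold: the barrier in electronic energy above the separated molecules at ωB97M-V/def2-TZVP//B3LYP-D3(BJ)/def2-SVP in the gas phase for the methoxymethyl member, 22.3 kcal/mol, is lower than that for the acetamido member, 23.8 kcal/mol. On the size of the gap, the blind forecast of 2.0 kcal/mol for the gap by which the acetamido member would lie below the other, both barriers taken in electronic energy above the separated molecules at ωB97M-V/def2-TZVP//B3LYP-D3(BJ)/def2-SVP in the gas phase, came out 3.5 kcal/mol too large. Set side by side, the barrier in electronic energy above the separated molecules at ωB97M-V/def2-TZVP//B3LYP-D3(BJ)/def2-SVP in the gas phase of the acetamido member lies 1.5 kcal/mol above that of the methoxymethyl member.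

For the transition states, the bond orders are of Wiberg's kind, in the IAO basis and the charges are IAO charges, at B3LYP-D3(BJ)/def2-SVP. The group sits on C6, and the bond to ask about next is N4-C6. The optimised structures have N4-C6 at 2.12 Å at the transition state of the methoxymethyl member and N4-C6 at 2.15 Å at the transition state of the acetamido member. The other new bond lies at the methylene end. N3-C5 at the transition state of the methoxymethyl member, 2.10 Å, is longer than that bond at the transition state of the acetamido member, 2.03 Å. Within each structure, N3-C5 at the transition state of the methoxymethyl member, 2.10 Å, and N4-C6, 2.12 Å, are about the same, and N3-C5 at the transition state of the acetamido member, 2.03 Å, is shorter than N4-C6, 2.15 Å. On position along the path, the transition state of the methoxymethyl member is early, and the transition state of the acetamido member is central.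

At C6, the atom that carries the varied group, the charge on C6 at the transition state of the methoxymethyl member, -0.16 e, is more negative than that at the transition state of the acetamido member, -0.06 e. At N4, the charge on N4 at the transition state of the methoxymethyl member, -0.20 e, is more positive than that at the transition state of the acetamido member, -0.23 e, and at C5, the charge on C5 at the transition state of the methoxymethyl member, -0.25 e, and that at the transition state of the acetamido member, -0.26 e, are about the same.

At the end of the step stands the ring product, and the reaction energy in electronic energy between the separate, relaxed molecules of the two sides at ωB97M-V/def2-TZVP//B3LYP-D3(BJ)/def2-SVP in the gas phase for the acetamido member, -22.4 kcal/mol, is higher than that for the methoxymethyl member, -25.3 kcal/mol. Turning back to the barriers, the barrier in electronic energy above the separated molecules at B3LYP-D3(BJ)/def2-SVP in the gas phase for the methoxymethyl member, 16.6 kcal/mol, and that for the acetamido member, 17.3 kcal/mol, are about the same.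

Does the N3-C5 distance at the transition state go along with the barrier in this pair?

In this pair the lower barrier in electronic energy above the separated molecules at ωB97M-V/def2-TZVP//B3LYP-D3(BJ)/def2-SVP in the gas phase goes with the longer N3-C5 distance at the transition state.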